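Which bonds change in `CN(C)C(=O)[CH2:4][C:3](=O)[CH:5]=[N+:7]=[N-:2]>>CN(C)C(=O)[CH2:4][CH:5]=[C:3]=O.[N:7]#[N:2]`, and what is the barrier of this step in two kinds of calculation?

C4-C5 has to form, and C4-C3 and C5-N7 have to break. The step drawn here, read from left to right, is a Wolff rearrangement.

The reactant `CN(C)C(=O)[CH2:4][C:3](=O)[CH:5]=[N+:7]=[N-:2]` is an open chain. One end is a dimethylamide group: a nitrogen bearing two methyl groups and bonded to a carbonyl carbon. That carbonyl carbon is bonded to C4, a methylene carbon with two hydrogens. C4 is bonded to C3, a ketone carbon with a double bond to oxygen. C3 is bonded to C5, which bears one hydrogen and the diazo group at the other end of the chain. In that group C5 is double-bonded to N7, and N7 is double-bonded to N2. N7 carries a formal positive charge and N2 a formal negative charge, and the molecule as a whole is neutral. No bond of the dimethylamide group stands among those that change.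

In the step, C4 leaves C3 and becomes bonded to C5, taking its two hydrogens and the dimethylamide group with it. C5 loses N7, and C3-C5 rises to a double bond. N7-N2, drawn double in the reactant, is drawn triple in the departing dinitrogen `N#N`. The other product, `CN(C)C(=O)[CH2:4][CH:5]=[C:3]=O`, is a ketene: C3 now bears double bonds to its oxygen and to C5, and C5 bears C4 and one hydrogen.

Barriers from the reactant at its lowest located minimum, in electronic energy, in the gas phase, on geometries optimised at B3LYP-D3(BJ)/def2-SVP. Between B3LYP-D3(BJ)/def2-SVP and ωB97M-V/def2-TZVP this step's barrier moves by -10.3 kcal/mol: from 44.8 kcal/mol to 34.5 kcal/mol. Among the 97 steps of its class computed alike the median move is -10.2 kcal/mol; between -11.1 kcal/mol and -8.2 kcal/mol lie eight of ten: this step lies inside that span. For a next step of this class computed alike: add the class's median to the barrier at B3LYP-D3(BJ)/def2-SVP and allow for 2.0 kcal/mol: so near the sum came to the barrier at ωB97M-V/def2-TZVP in eight of ten or more of these steps. For this step too the sum came within the allowance: 34.6 kcal/mol, 0.1 kcal/mol from its barrier at ωB97M-V/def2-TZVP.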